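Let us begin with what the forecaster could see and what it could not. It had the drawn structures, the list of bonds that change, the level, the medium and the question asked; it had no number of the calculation. We put the same drawing on the board: `C[C@@H:8]1[C:6](Cl)=[CH:2][CH2:4][S:7]1(=O)=O>>C/[CH:8]=[C:6](\Cl)[CH:2]=[CH2:4].O=[S:7]=O`. As drawn, from left to right, this step is a cheletropic loss of sulfur dioxide from a 3-sulfolene to a diene.

Let us read this slowly. The reactant is a five-membered ring. Going round it, we meet S7, C8, C6, C2 and C4. S7 carries two oxygens. C8 carries a methyl group and stands next to C6, which carries the chlorine. C4 is a plain methylene. C6 and C2 share the ring double bond. Reading from left to right, S7 leaves with both its oxygens as sulfur dioxide, and the ring carbons stay joined in a chain. C8-S7 and C4-S7 break. C8-C6 rises to a double bond, C2-C4 rises to a double bond, and C6-C2 drops to a single bond. C4 and C8 do not join each other. Everything so far is drawing.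

From this drawing the forecaster had to reach a height, two lengths and a place on the path. We follow it step by step. The forecaster reasoned that the two breaking bonds would differ, with C8 a secondary carbon and C4 an unsubstituted methylene. The forecaster pictured the carbon ends taking on partial radical or allylic character as the ring opened. It thought the methyl-bearing C8 would stabilise that character better than C4. It reasoned, mistakenly, that the chlorine on C6 would further delocalise the incipient electron density on that side; C6 is the middle carbon of the allyl unit that starts at C8, so density at C8 does not spread into the chlorine. The forecaster concluded that the transition state would be asynchronous, with C8-S7 stretched considerably more than C4-S7. Both bonds should stretch well beyond their reactant values, and both should stay short of being severed. The diene pi system should be only partly formed, so the forecaster judged the transition state central. The forecaster thought the methyl group and the chlorine should lower the barrier of the unsubstituted parent ring, since they would stabilise the partly unbound ends and the product diene.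

Now we turn to the calculation. What follows is electronic energy at ωB97M-V/def2-TZVP on geometries from B3LYP-D3(BJ)/def2-SVP in the gas phase wherever nothing else is named, with each barrier counted from the reactant at its lowest located minimum. Across the whole step we write down a reaction energy of 15.4 kcal/mol in electronic energy between the separate, relaxed molecules of the two sides at ωB97M-V/def2-TZVP//B3LYP-D3(BJ)/def2-SVP in the gas phase. The calculation locates a saddle point with a single imaginary frequency of 289i cm-1. The path runs in one stage. For the climb to this saddle point we write a 32.7 kcal/mol barrier in electronic energy above the reactant at its lowest located minimum at ωB97M-V/def2-TZVP//B3LYP-D3(BJ)/def2-SVP in the gas phase. The blind forecast of 32.0 kcal/mol for the barrier in electronic energy above the reactant at its lowest located minimum at ωB97M-V/def2-TZVP//B3LYP-D3(BJ)/def2-SVP in the gas phase lies 0.7 kcal/mol under the calculated value and counts as a hit.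

Now the bond on the methyl-bearing carbon. The optimised structures give C8-S7 measuring 1.86 Å at the reactant end of the path, and then C8-S7 measuring 2.20 Å at the transition state. The forecast of 2.55 Å for C8-S7 is 0.35 Å longer than the calculated value. We move across the ring to the methylene end. There we have C4-S7 measuring 1.84 Å at the reactant end of the path, and then C4-S7 measuring 2.41 Å at the transition state. The forecast of 2.30 Å for C4-S7 is 0.11 Å shorter than the calculated value and counts as a hit. Side by side on the board, C8-S7 at the transition state, 2.20 Å, is shorter than C4-S7, 2.41 Å. The forecast that C8-S7 would be stretched more than C4-S7 does not hold.

We turn from distances to bonding. Bond orders are Wiberg bond orders in the IAO basis and charges are IAO charges, at B3LYP-D3(BJ)/def2-SVP. For the two bonds to sulfur, the bond order of C8-S7 at the transition state, 0.40, is larger than that of C4-S7, 0.30. In the carbon frame the saddle point shows a bond order of 1.28 for C8-C6 at the transition state, a bond order of 1.42 for C2-C4 and a bond order of 1.45 for C6-C2. The departing sulfur has a charge of 1.90 e on S7 at the reactant end of the path, and then a charge of 1.52 e on S7 at the transition state.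

How is the motion at the saddle point shared out? Of the stretching of the two breaking bonds in the imaginary mode, C8-S7 makes up 39%, and of the stretching of the two breaking bonds in the imaginary mode, C4-S7 makes up 61%. How far have the two breaking bonds come? C8-S7 has covered 46% of the way to its product bond order at the transition state, and C4-S7 has covered 60% of the way to its product bond order. The two breaking bonds have made 53% of their change in bond order on average. That brings us to the look of the saddle point. The blind forecast that the transition state would be central holds: the saddle point is central.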